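The bonds to make and to change go by the atom labels in `CC(=O)[CH:1]=[N+:7]=[N-:4].C[C:3](C=O)=[CH2:9]>>CC(=O)[C@H:1]1[N:7]=[N:4][C@@:3](C)(C=O)[CH2:9]1`. As drawn, from left to right, this step is a 1,3-dipolar cycloaddition of a diazo compound to an alkene. C1-C9 and N4-C3 are the two new bonds, each joining an atom of one molecule to an atom of the other. The diazo compound `CC(=O)[CH:1]=[N+:7]=[N-:4]` carries an acetyl group and one hydrogen on C1, and C1 is double-bonded to N7. N7 bears the formal positive charge and is double-bonded to the end nitrogen N4, which bears the formal negative charge. The alkene `[CH2:9]=[C:3](C)C=O` has its double bond between C9 and C3. C9 is a methylene end with two hydrogens. C3 is the substituted end: it carries a methyl group and a formyl group, the aldehyde. Each end of the alkene goes to a different end of the diazo unit: C9 bonds to the carbon C1, and C3 bonds to the end nitrogen N4. C1-N7 drops to a single bond. C9-C3 drops to a single bond. The acetyl group on C1 and the methyl and formyl groups on C3 take no part in these changes as drawn. New in the product `CC(=O)[C@@H:1]1[CH2:9][C@:3](C)(C=O)[N:4]=[N:7]1` is a five-membered ring of C1, N7, N4, C3 and C9, with a nitrogen-nitrogen double bond inside it and no formal charges left. C1 bears the acetyl group and one hydrogen, C3 bears the methyl and formyl groups, and both are drawn as stereocentres. C9 is the ring methylene. Both barriers are electronic energies in the gas phase, counted from the separated molecules, on geometries from B3LYP-D3(BJ)/def2-SVP. Between B3LYP-D3(BJ)/def2-SVP and B3LYP-D3(BJ)/def2-TZVP this step's barrier moves by +4.1 kcal/mol: from 9.8 kcal/mol to 13.9 kcal/mol. Over 633 steps of the class, computed alike, that change has a median of +2.9 kcal/mol; its middle eight tenths run from +2.1 kcal/mol to +4.3 kcal/mol: this step lies inside that span. Add the class's median to a barrier at B3LYP-D3(BJ)/def2-SVP: in eight of ten or more of these steps the sum lay within 1.4 kcal/mol of the barrier at B3LYP-D3(BJ)/def2-TZVP; on a next step of the class allow for as much. For this step the sum is 12.7 kcal/mol and the barrier at B3LYP-D3(BJ)/def2-TZVP 13.9 kcal/mol: 1.2 kcal/mol apart, within the allowance.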